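Let me read the drawing: `CC(=O)[C:5]#[N+:6][N-:1]C.CC(C)[C:4]#[CH:3]>>CC(=O)[c:5]1[n:6][n:1](C)[cH:3][c:4]1C(C)C`. I start with the reacting atoms and what they carry. On the left, C5 bears the acetyl group and is triple-bonded to N6, which carries the formal positive charge. N1 carries the formal negative charge and a methyl group. In the other partner, C4 bears the isopropyl group, and C3 is the alkyne end with its hydrogen.

Two bonds must form: C5-C4 and N1-C3. Then C5, N6, N1, C3 and C4 make up the five-membered ring of the product, with the acetyl group still on C5 and the isopropyl group still on C4. The step drawn here, read from left to right, is a 1,3-dipolar cycloaddition of a nitrile imine to an alkyne.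

I pin down where the structures come from. The saddle point and the minima on both sides were optimised at B3LYP-D3(BJ)/def2-SVP, and each other level is a single point on those geometries. What is the barrier at the geometry's own level? What do the other levels give? How far does each stand from the geometry's own value?

I begin at the geometry's own level. What follows is electronic energy at B3LYP-D3(BJ)/def2-SVP in the gas phase, with each barrier counted from the complex of the two partners, wherever nothing else is named. For this saddle point the calculation finds a barrier of 11.1 kcal/mol above the complex of the two partners, in electronic energy at B3LYP-D3(BJ)/def2-SVP in the gas phase. I keep the functional's name and change the basis set, and this single point gives a barrier of 10.1 kcal/mol above the complex of the two partners, in electronic energy at B3LYP-D3(BJ)/6-31G(d)//B3LYP-D3(BJ)/def2-SVP in the gas phase. Now I change both functional and basis set, and the saddle point comes out with a barrier of 11.5 kcal/mol above the complex of the two partners, in electronic energy at PBE0-D3(BJ)/def2-TZVP//B3LYP-D3(BJ)/def2-SVP in the gas phase.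

I turn to the two ends of the path, in the same order of levels. The geometry's own level has a reaction energy that comes to -106.5 kcal/mol between the minima at the two ends of the path, in electronic energy at B3LYP-D3(BJ)/def2-SVP in the gas phase. The second level has a reaction energy that comes to -106.3 kcal/mol between the minima at the two ends of the path, in electronic energy at B3LYP-D3(BJ)/6-31G(d)//B3LYP-D3(BJ)/def2-SVP in the gas phase. The third has a reaction energy that comes to -111.0 kcal/mol between the minima at the two ends of the path, in electronic energy at PBE0-D3(BJ)/def2-TZVP//B3LYP-D3(BJ)/def2-SVP in the gas phase.

I go back to the barrier and set each single point against the geometry's own level. In electronic energy in the gas phase, the change from B3LYP-D3(BJ)/def2-SVP to B3LYP-D3(BJ)/6-31G(d)//B3LYP-D3(BJ)/def2-SVP moves the barrier, counted from the complex of the two partners, by 1.0 kcal/mol: the two values count as about the same. I take the remaining level the same way: in electronic energy in the gas phase, the change from B3LYP-D3(BJ)/def2-SVP to PBE0-D3(BJ)/def2-TZVP//B3LYP-D3(BJ)/def2-SVP moves the barrier, counted from the complex of the two partners, by 0.4 kcal/mol: the two values count as about the same.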